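The bonds to be made and broken are named by the labels in `C=C1C(N)=[CH:4][O:3][NH:8]1>>C=C1C(N)=[CH:4][N@H+:8]1[O-:3]`: N8-C4 forms and C4-O3 breaks. Sorted by what happens to the bonds, this step stands with steps that start from one molecule, from two public data sets, recomputed at one level, in which likewise a carbon-nitrogen bond forms and a carbon-oxygen bond breaks. Membership goes by the changing bonds and by which of them share an atom, not by what else the molecule bears; the largest member has 10 non-hydrogen atoms.

The reactant is a neutral five-membered ring in which O3 and N8 are direct neighbours. Starting at N8, the ring runs to a carbon that bears an exocyclic methylene group, then to a carbon that bears an amino group, then to C4, and through O3 back to N8. C4 carries one hydrogen and is joined by the ring double bond to the amino-bearing carbon. N8 carries one hydrogen, and O3 carries none. The two reacting carbon and nitrogen atoms thus stand in the ring with O3 between them. C4-O3 breaks and N8-C4 forms in the same step. The product has a four-membered ring made up of N8, C4 and the two substituted carbons. O3 stands outside this ring, is bonded to N8 alone and is drawn with a formal negative charge. N8 now bears four neighbours, hydrogen among them, and is drawn with a formal positive charge and a defined configuration. C4 now bears N8 where O3 stood.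

The two barriers told here count from the minimum at the reactant end of the path; in this class one molecule passes through the saddle point; all at B3LYP-D3(BJ)/def2-SVP in the gas phase, the geometries and harmonic frequencies too. Zero-point energy is what a molecule's vibrations keep at absolute zero; a barrier takes in its change from starting point to saddle point. This step's barrier: 90.2 kcal/mol in electronic energy, 87.2 kcal/mol with zero-point energy; the correction is -3.0 kcal/mol. Over 111 counted steps of the class: a median correction of -1.9 kcal/mol, -2.2 kcal/mol to -1.4 kcal/mol for four in five; this step's correction lies under that range. Taking 1.9 kcal/mol off the electronic barrier of each of these steps gave the one with zero-point energy to within 0.5 kcal/mol in at least four cases in five: the margin to keep. Tried on this step: 90.2 kcal/mol with 1.9 kcal/mol taken off comes to 88.3 kcal/mol; the calculation gives 87.2 kcal/mol: 1.1 kcal/mol off, outside the margin.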